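Take the step as drawn: `CCC(=O)[C@H:7](C)[c:4]1[n:9][o:8][c:1](=O)[o:6]1>>CCC(=O)[C@H:7](C)[N:9]=[C:4]=[O:6].O=[C:1]=[O:8]`. The reactant holds a five-membered ring. In it C4 is bonded to N9 and O6, C1 is bonded to O8 and O6, and N9 is joined to O8. C1 also carries a carbonyl oxygen. Outside the ring, C4 bears C7, a carbon with a methyl group, a hydrogen and a ketone carbonyl.

Which bonds change? C7-N9 forms, while C7-C4, N9-O8 and C1-O6 break. C4-O6 rises to a double bond, and so does O8-C1. So C7 moves from C4 to N9, and C1 and O8 leave as carbon dioxide. As drawn, from left to right, this step is a loss of carbon dioxide from a dioxazolone to an isocyanate (the Lossen type).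

What should the climb cost? The forecaster reasoned that the weak nitrogen-oxygen bond would be the trigger. It reasoned that electron density from the C7-C4 bond would flow toward nitrogen as the oxygen left. It judged that the exit of carbon dioxide would cost little. The forecaster inferred the barrier from the heating that such thermal decompositions should need.

And the far end of the path? The forecaster expected a strongly downhill step. It reasoned that a ring with a weak bond would be traded for two very stable molecules. It thought that carbon dioxide with its two strong double bonds and the cumulated isocyanate would carry that gain.

How high is the saddle point? The level is ωB97M-V/def2-TZVP//B3LYP-D3(BJ)/def2-SVP in the gas phase and the energies are given in electronic energy, unless something else is named; a barrier is counted from the reactant at its lowest located minimum. The calculation finds a 41.5 kcal/mol barrier in electronic energy above the reactant at its lowest located minimum at ωB97M-V/def2-TZVP//B3LYP-D3(BJ)/def2-SVP in the gas phase. The blind forecast of 30.0 kcal/mol for the barrier in electronic energy above the reactant at its lowest located minimum at ωB97M-V/def2-TZVP//B3LYP-D3(BJ)/def2-SVP in the gas phase lies 11.5 kcal/mol under the calculated value.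

What do other functionals give on the same structures? On the geometries optimised at B3LYP-D3(BJ)/def2-SVP, the saddle point's and those of the minima on both sides, the barrier in electronic energy above the reactant at its lowest located minimum in the gas phase comes to 36.7 kcal/mol at B3LYP-D3(BJ)/def2-SVP, 33.7 kcal/mol at B3LYP-D3(BJ)/def2-TZVP, 45.5 kcal/mol at M06-2X/def2-TZVP, 44.5 kcal/mol at PBE0-D3(BJ)/def2-SVP and 41.5 kcal/mol at ωB97M-V/def2-TZVP. Each of these can be set beside the level of the geometries, and three shifts come from that comparison. Set against B3LYP-D3(BJ)/def2-SVP, B3LYP-D3(BJ)/def2-TZVP//B3LYP-D3(BJ)/def2-SVP lowers the barrier, counted from the reactant at its lowest located minimum, by 3.0 kcal/mol, both in electronic energy in the gas phase. Next, set against B3LYP-D3(BJ)/def2-SVP, M06-2X/def2-TZVP//B3LYP-D3(BJ)/def2-SVP raises the barrier, counted from the reactant at its lowest located minimum, by 8.8 kcal/mol, both in electronic energy in the gas phase. Then, set against B3LYP-D3(BJ)/def2-SVP, PBE0-D3(BJ)/def2-SVP//B3LYP-D3(BJ)/def2-SVP raises the barrier, counted from the reactant at its lowest located minimum, by 7.8 kcal/mol, both in electronic energy in the gas phase.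

What does a continuum solvent add? One solvent comes in two models. Going from the gas phase to a conductor-like polarizable continuum model of acetonitrile at B3LYP-D3(BJ)/def2-SVP, in electronic energy, raises the barrier, counted from the reactant at its lowest located minimum, by 1.7 kcal/mol. With its other model, going from the gas phase to the SMD (solvation model based on density) continuum model of acetonitrile at B3LYP-D3(BJ)/def2-SVP, in electronic energy, raises the barrier, counted from the reactant at its lowest located minimum, by 1.6 kcal/mol. The second solvent, again in two models, comes last. Going from the gas phase to a conductor-like polarizable continuum model of toluene at B3LYP-D3(BJ)/def2-SVP, in electronic energy, moves the barrier, counted from the reactant at its lowest located minimum, by 0.9 kcal/mol, which counts as about the same. With its other model, going from the gas phase to the SMD (solvation model based on density) continuum model of toluene at B3LYP-D3(BJ)/def2-SVP, in electronic energy, moves the barrier, counted from the reactant at its lowest located minimum, by 0.8 kcal/mol, which counts as about the same.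

Where does the step lead? The path ends with a reaction energy in electronic energy between the minima at the two ends of the path at ωB97M-V/def2-TZVP//B3LYP-D3(BJ)/def2-SVP in the gas phase that comes to -40.5 kcal/mol. The calculation also has a reaction energy in electronic energy between the minima at the two ends of the path at B3LYP-D3(BJ)/def2-SVP in the gas phase that comes to -44.7 kcal/mol. The products come with a reaction energy in electronic energy between the separate, relaxed molecules of the two sides at ωB97M-V/def2-TZVP//B3LYP-D3(BJ)/def2-SVP in the gas phase that comes to -39.5 kcal/mol. The blind forecast of -58.0 kcal/mol for the reaction energy in electronic energy between the separate, relaxed molecules of the two sides at ωB97M-V/def2-TZVP//B3LYP-D3(BJ)/def2-SVP in the gas phase lies 18.5 kcal/mol under the calculated value.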